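`F[C:6]([CH:5]=[CH2:7])=[CH2:3].O=C1C=CC(=O)[CH:2]=[C:8]1Br`

Two carbon-carbon bonds have to be made here: C7-C2 forms and C3-C8 forms. No bond breaks outright. Inside the diene `F[C:6]([CH:5]=[CH2:7])=[CH2:3]`, C7-C5 drops to a single bond and C6-C3 drops to a single bond, while C5-C6 rises to a double bond. In the bromoquinone `O=C1C=CC(=O)[CH:2]=[C:8]1Br`, C2-C8 drops to a single bond. C6 carries the fluorine and C8 carries the bromine, and the new link C3-C8 joins the methylene end next to the fluorinated carbon to the brominated carbon of the quinone. The product `O=C1C=CC(=O)[C@@:8]2(Br)[CH2:3][C:6](F)=[CH:5][CH2:7][C@@H:2]12` has a new six-membered carbocycle fused onto the quinone ring, with C2 and C8 as the shared atoms and bromine at the ring junction.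

At the saddle point the reacting atoms form a ring of six atoms, and the approach located is the endo one. That saddle point, and the minima on both sides of it, were optimised at B3LYP-D3(BJ)/def2-SVP in the gas phase; every other level named below is a single point on those same structures.

As somebody who wants to use such a number when planning a cycloaddition, I have plain questions. How high is the barrier at the level that gave the geometries? What does each of the other levels give for the very same saddle point? And how many kilocalories lie between one answer and another?

A word on bookkeeping comes before any energy: what follows is electronic energy at B3LYP-D3(BJ)/def2-SVP in the gas phase wherever nothing else is named, with each barrier counted from the separated molecules. For the cycloaddition the optimising level yields a 9.2 kcal/mol barrier in electronic energy above the separated molecules at B3LYP-D3(BJ)/def2-SVP in the gas phase. Keeping the basis set and leaving off the dispersion term, one finds a 22.4 kcal/mol barrier in electronic energy above the separated molecules at B3LYP/def2-SVP//B3LYP-D3(BJ)/def2-SVP in the gas phase. With the dispersion term back and the Pople-type basis set in place, the result is an 8.6 kcal/mol barrier in electronic energy above the separated molecules at B3LYP-D3(BJ)/6-31G(d)//B3LYP-D3(BJ)/def2-SVP in the gas phase. The triple-zeta basis set returns a 13.1 kcal/mol barrier in electronic energy above the separated molecules at B3LYP-D3(BJ)/def2-TZVP//B3LYP-D3(BJ)/def2-SVP in the gas phase. The remaining level delivers a 15.4 kcal/mol barrier in electronic energy above the separated molecules at ωB97M-V/def2-TZVP//B3LYP-D3(BJ)/def2-SVP in the gas phase.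

The reaction energies deserve a look of their own. The geometry's own level has a reaction energy of -44.2 kcal/mol in electronic energy between the separate, relaxed molecules of the two sides at B3LYP-D3(BJ)/def2-SVP in the gas phase. Next stands a reaction energy of -32.8 kcal/mol in electronic energy between the separate, relaxed molecules of the two sides at B3LYP/def2-SVP//B3LYP-D3(BJ)/def2-SVP in the gas phase. Then comes a reaction energy of -43.4 kcal/mol in electronic energy between the separate, relaxed molecules of the two sides at B3LYP-D3(BJ)/6-31G(d)//B3LYP-D3(BJ)/def2-SVP in the gas phase. The fourth entry is a reaction energy of -36.1 kcal/mol in electronic energy between the separate, relaxed molecules of the two sides at B3LYP-D3(BJ)/def2-TZVP//B3LYP-D3(BJ)/def2-SVP in the gas phase. The series closes with a reaction energy of -45.9 kcal/mol in electronic energy between the separate, relaxed molecules of the two sides at ωB97M-V/def2-TZVP//B3LYP-D3(BJ)/def2-SVP in the gas phase.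

Now the barriers again, each set against the geometry's own level and taken in the same order. In electronic energy in the gas phase, the change from B3LYP-D3(BJ)/def2-SVP to B3LYP/def2-SVP//B3LYP-D3(BJ)/def2-SVP raises the barrier, counted from the separated molecules, by 13.3 kcal/mol. In electronic energy in the gas phase, the change from B3LYP-D3(BJ)/def2-SVP to B3LYP-D3(BJ)/6-31G(d)//B3LYP-D3(BJ)/def2-SVP moves the barrier, counted from the separated molecules, by 0.5 kcal/mol, which counts as about the same. In electronic energy in the gas phase, the change from B3LYP-D3(BJ)/def2-SVP to B3LYP-D3(BJ)/def2-TZVP//B3LYP-D3(BJ)/def2-SVP raises the barrier, counted from the separated molecules, by 3.9 kcal/mol. In electronic energy in the gas phase, the change from B3LYP-D3(BJ)/def2-SVP to ωB97M-V/def2-TZVP//B3LYP-D3(BJ)/def2-SVP raises the barrier, counted from the separated molecules, by 6.3 kcal/mol.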